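Start at the reactant end of the path, where every bond still stands as drawn: `C[C:7]#[N+:1][S-:3].C[C:6](C)=[CH:4]OC(F)(F)F>>C[C:7]1=[N:1][S:3][C:6](C)(C)[C@@H:4]1OC(F)(F)F`. The step drawn here, read from left to right, is a 1,3-dipolar cycloaddition of a nitrile sulfide to an alkene.

One molecule, `C[C:7]#[N+:1][S-:3]`, is the nitrile sulfide: a methyl group on C7, C7 triple-bonded to N1, and N1 joined to S3. As drawn, N1 carries a positive formal charge and S3 a negative one. The other molecule, `C[C:6](C)=[CH:4]OC(F)(F)F`, is the alkene, with its double bond between C6 and C4. C6 carries two methyl groups and no hydrogen. C4 carries one hydrogen and the trifluoromethoxy group: an oxygen on C4, and on that oxygen a carbon with three fluorines. The alkene therefore has three substituents, and its two carbons carry different groups. Two orientations can be written for such a pair, and this step is drawn with the sulfur going to the carbon with the two methyl groups.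

Comparing the two sides of the drawing gives the bookkeeping. Two bonds form. C7-C4 forms between the nitrile carbon and the alkene carbon that bears the oxygen. S3-C6 forms between the sulfur and the alkene carbon that bears the two methyl groups. C4-C6 drops to a single bond. C7-N1 is drawn triple on the left and double on the right. The formal charges on N1 and S3 are gone from the product drawing, and the link between N1 and S3 is drawn single on both sides.

The product is `C[C:7]1=[N:1][S:3][C:6](C)(C)[C@@H:4]1OC(F)(F)F`. It holds a five-membered ring. Going round it from C7, the atoms are N1, S3, C6 and C4, and then C7 again. Each carbon keeps its groups. C7 has its methyl group and now sits in the ring as a carbon double-bonded to N1. C6 has its two methyl groups and is now bonded to S3 and C4, with no hydrogen on it. C4 has its hydrogen and the trifluoromethoxy group, and it is drawn with a defined configuration, as the one stereocentre of the product.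

A bond's progress is the share made of its change in Wiberg bond order from end to end of the path; the energies, electronic, in the gas phase, at B3LYP-D3(BJ)/def2-SVP, count from the complex of the two partners. 17.4 kcal/mol up to the saddle point, -31.1 kcal/mol from end to end of the path. The saddle point has C7-C4 at 2.19 Å (bond order 0.30) and S3-C6 at 2.78 Å (bond order 0.25). There the two forming bonds have come 29% of their way on the mean; in its class, 410 steps computed alike, the median is 27% and eight of ten lie between 22% and 32%: this step lies inside that span. Of these steps the half with a reaction energy of -33.6 kcal/mol or under has its saddle points at a median of 26%, the other half at 29%: in this class the bonds have come less far at the saddle points of the more downhill steps; this step is of the less downhill half. Three classes computed alike, in the order of their median reaction energies, each with that median and with the median of how far the bonds have come at its saddle points: this step's own class, 410 steps: -33.6 kcal/mol, 27%; 614 steps of the kind a hetero-Diels-Alder reaction of a diene with a heterodienophile: -15.4 kcal/mol, 43%; 632 steps of the kind an electrocyclic ring opening of a cyclobutenone to a vinylketene: -1.5 kcal/mol, 59%. Within 5 points of the median of this step's class: there lie eight of ten or more of its steps, and so much a next step of the class has to allow for; less far the more downhill that next step is. With the geometries unchanged, a better level, ωB97M-V/def2-TZVP, gives this step a reaction energy of -40.2 kcal/mol. At ωB97M-V/def2-TZVP the median reaction energy for this step's class would be about -44 kcal/mol in place of -33.6 kcal/mol.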